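Start where the forecaster started, on seeing `CC(C)[C:4]([CH+][CH:5]=[CH2:3])=[CH2:1]>>CC(C)[C:4]1=C[CH+:5][CH2:3][CH2:1]1`: the two ends of the chain, C3 and C1, should bond to each other. As drawn, from left to right, this step is a 4 pi electrocyclic ring closure of a pentadienyl cation.

Now read the drawing with me. The left-hand structure is an open cation with an isopropyl group on C4. Count the ring in the right-hand structure and you get five carbons. Which bonds change? C3-C1 is the new bond, while C3-C5 and C4-C1 each drops to a single bond and the bond from C4 to the central CH of the chain rises to a double bond.

What would you conclude from that alone? The forecaster reasoned that a new bond and a ring still carrying a delocalized cation would make the closure clearly exothermic. It thought that the isopropyl group on C4 would stabilize the ring a little better than the open chain. Where, then, should the transition state lie? The forecaster argued that such a closure should reach it while C3 and C1 were still apart, with a geometry closer to the open chain than to the ring. In the forecaster's view that meant an early transition state and a long forming bond.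

And the height of the barrier? The forecaster reasoned that the positive charge would make this closure much easier than a neutral one. It assumed that the lowest form of the reactant would be extended, and that reaching the coiled shape needed for closure would add to the cost. The forecaster judged that these two effects together would give the barrier.

Now turn to the calculation. What follows is electronic energy at PBE0-D3(BJ)/def2-TZVP on geometries from B3LYP-D3(BJ)/def2-SVP in the gas phase wherever nothing else is named, with each barrier counted from the reactant at its lowest located minimum. What does the path look like overall? The path runs in one stage. What separates the two sides of the drawing? Between them stands a reaction energy of -33.0 kcal/mol in electronic energy between the separate, relaxed molecules of the two sides at PBE0-D3(BJ)/def2-TZVP//B3LYP-D3(BJ)/def2-SVP in the gas phase.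

And how high is the climb on the way? It appears as a barrier in electronic energy above the reactant at its lowest located minimum at PBE0-D3(BJ)/def2-TZVP//B3LYP-D3(BJ)/def2-SVP in the gas phase that comes to 6.9 kcal/mol. The blind forecast of 14.0 kcal/mol for the barrier in electronic energy above the reactant at its lowest located minimum at PBE0-D3(BJ)/def2-TZVP//B3LYP-D3(BJ)/def2-SVP in the gas phase lies 7.1 kcal/mol over the calculated value.

Now look at the distance that closes the ring. Two lengths frame it: C3-C1 at 1.53 Å at the product end of the path and C3-C1 at 2.42 Å at the transition state. The forecast of 2.20 Å for C3-C1 is 0.22 Å shorter than the calculated value.

How far have the charges and the bonds moved by that point? By bond order is meant the Wiberg bond order in the IAO basis, by charge the IAO charge, at B3LYP-D3(BJ)/def2-SVP. The calculation assigns -0.11 e on C3 at the reactant end of the path and -0.15 e on C3 at the transition state. For the other end of the chain it assigns -0.13 e on C1 at the reactant end of the path and -0.15 e on C1 at the transition state. On to the bonds: you read C3-C1 with a bond order of 0.30, with C3-C5 with a bond order of 1.51 and C4-C1 with a bond order of 1.47 beside it. C3-C1 has made 21% of its change in bond order. As to position, the blind forecast that the transition state would be early holds: this is an early transition state.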